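`C[S@:1](=O)[O:7][CH2:6][C:3](Cl)=[CH2:8]`

The ring in which the bonds change at the transition state has five atoms, S1, O7, C6, C3 and C8, and the step that runs through it is drawn as `C[S@:1](=O)[O:7][CH2:6][C:3](Cl)=[CH2:8]>>C[S@@:1](=O)([CH2:8][C:3](Cl)=[CH2:6])=[O:7]`. As drawn, from left to right, this step is a [2,3] rearrangement of an allyl sulfinate to an allyl sulfone. On the left, O7 links the sulfur S1, which also carries a methyl group and a second oxygen, to the methylene carbon C6; C6 is bonded to C3, which bears the chlorine and is doubly bonded to the terminal methylene C8. On the right, S1 is bonded to C8, and C3 is doubly bonded to C6, now the terminal methylene. The new bond C8-S1 forms and C6-O7 breaks. In the same step C3-C6 rises to a double bond, C8-C3 drops to a single bond and O7-S1 rises to a double bond.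

How high is the saddle point between these two structures? And when the barrier of this one saddle point is quoted, which number is meant, in which kind of energy, counted from where?

As a convention for what comes, barriers are counted from the reactant at its lowest located minimum; unless something else is named they are given in electronic energy, in the gas phase, at ωB97M-V/def2-TZVP//B3LYP-D3(BJ)/def2-SVP. The calculation gives a barrier of 37.5 kcal/mol in electronic energy above the reactant at its lowest located minimum at ωB97M-V/def2-TZVP//B3LYP-D3(BJ)/def2-SVP in the gas phase.

Going from electronic energy to electronic energy with zero-point energy at B3LYP-D3(BJ)/def2-SVP in the gas phase lowers the barrier, counted from the reactant at its lowest located minimum, by 1.1 kcal/mol. The step then has a barrier of 36.4 kcal/mol in electronic energy with zero-point energy above the reactant at its lowest located minimum at ωB97M-V/def2-TZVP//B3LYP-D3(BJ)/def2-SVP in the gas phase. Going from electronic energy to enthalpy at B3LYP-D3(BJ)/def2-SVP in the gas phase lowers the barrier, counted from the reactant at its lowest located minimum, by 1.4 kcal/mol. The saddle point here carries a barrier of 36.1 kcal/mol in enthalpy above the reactant at its lowest located minimum at ωB97M-V/def2-TZVP//B3LYP-D3(BJ)/def2-SVP in the gas phase. Going from electronic energy to free energy (harmonic, 1 atm) at B3LYP-D3(BJ)/def2-SVP in the gas phase moves the barrier, counted from the reactant at its lowest located minimum, by 0.3 kcal/mol, which counts as about the same. The computed value is a barrier of 37.2 kcal/mol in free energy (harmonic, 1 atm) above the reactant at its lowest located minimum at ωB97M-V/def2-TZVP//B3LYP-D3(BJ)/def2-SVP in the gas phase.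

The treatment of low modes after Grimme gives each vibration an entropy between that of a harmonic oscillator and that of a free rotor, nearer the rotor the softer the vibration, while zero-point energy and enthalpy stay harmonic. Applied to this saddle point, that treatment yields a barrier of 36.8 kcal/mol in free energy (low modes after Grimme, 1 atm) above the reactant at its lowest located minimum at ωB97M-V/def2-TZVP//B3LYP-D3(BJ)/def2-SVP in the gas phase.

What does the standard state do to these two free energies? The molar standard state gives a barrier of 37.2 kcal/mol in free energy (harmonic, 1 M) above the reactant at its lowest located minimum at ωB97M-V/def2-TZVP//B3LYP-D3(BJ)/def2-SVP in the gas phase. With the low modes treated in the same way, it gives a barrier of 36.8 kcal/mol in free energy (low modes after Grimme, 1 M) above the reactant at its lowest located minimum at ωB97M-V/def2-TZVP//B3LYP-D3(BJ)/def2-SVP in the gas phase.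

From where is the barrier counted? The path itself begins at a minimum of its own, and from that minimum the calculation reports a barrier of 37.7 kcal/mol in electronic energy above the minimum at the reactant end of the path at ωB97M-V/def2-TZVP//B3LYP-D3(BJ)/def2-SVP in the gas phase.

Where does the step lead? The step has a reaction energy in electronic energy between the minima at the two ends of the path at B3LYP-D3(BJ)/def2-SVP in the gas phase that comes to 3.3 kcal/mol. It also has a reaction energy in electronic energy between the minima at the two ends of the path at ωB97M-V/def2-TZVP//B3LYP-D3(BJ)/def2-SVP in the gas phase that comes to -10.7 kcal/mol.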